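Let us begin at the reactant end of the path, where no bond has started to change yet. The whole step, as drawn, runs `COC(=O)C[C:7]#[C:4][CH2:2][O:1][CH:5]=[CH2:6]>>COC(=O)C[C:7]([CH2:6][CH:5]=[O:1])=[C:4]=[CH2:2]`. As drawn, from left to right, this step is a propargyl Claisen-type [3,3]-sigmatropic rearrangement to an allene.

What do you have in the reactant, `[CH2:6]=[CH:5][O:1][CH2:2][C:4]#[C:7]CC(=O)OC`? Read it outward from the oxygen. O1 holds two carbons. On one side stands C5, which carries one hydrogen and is double-bonded to C6, a terminal methylene: that is the vinyl end of the ether. On the other side stands C2, a methylene joined to C4, and C4 is triple-bonded to C7: that is the propargyl end. What sits on the alkyne? C4 carries C2 and nothing else. C7 carries a methylene, and that methylene bears the methyl ester group. The carbonyl carbon of the ester stands two bonds from C7, and the drawn structures leave that whole arm unchanged.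

Which bonds change? C6-C7 forms, a new carbon-carbon bond between the vinyl terminus and the alkyne carbon that carries the ester arm. O1-C2 breaks. That makes one bond formed and one broken, and the other four bonds change their order. C5-O1 rises to a double bond. C6-C5 drops to a single bond. C2-C4 rises to a double bond. C4-C7 drops from a triple to a double bond.

And what stands at the other end of the path? The product is `[CH2:2]=[C:4]=[C:7]([CH2:6][CH:5]=[O:1])CC(=O)OC`. C5 keeps its hydrogen and now holds O1 as a carbonyl oxygen: an aldehyde group. C6 is a methylene that links this aldehyde to C7. C7 carries two carbon arms, C6 and the methylene with the ester group, and is double-bonded to C4. C4 in turn is double-bonded to C2, a terminal methylene, and these three carbons make up the allene.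

How do the reacting atoms stand between the two ends? At the saddle point O1, C2, C4, C7, C6 and C5 form a ring of six atoms.

Energies are electronic, at B3LYP-D3(BJ)/def2-SVP in the gas phase, counted from the minimum at the reactant end of the path; how far a bond has come means the share made of its change in Wiberg bond order between the path's two ends. This step's barrier is 25.5 kcal/mol and its reaction energy -24.5 kcal/mol. At the saddle point C6-C7 measures 2.16 Å (bond order 0.35) and O1-C2 measures 1.77 Å (bond order 0.54). There the two forming and breaking bonds have come 39% of their way on the mean; in its class, 120 steps computed alike, the median is 38% and eight of ten lie between 32% and 41%: this step lies inside that span. Halved at the median of their reaction energies, -24.9 kcal/mol, these steps show a median of 37% at the saddle points of the more downhill half and of 40% in the other half: in this class the bonds have come less far at the saddle points of the more downhill steps; this step is of the less downhill half. Three classes, computed alike and ordered by their median reaction energies, each with that median and, behind it, the median of how far the bonds have come at its saddle points: 410 steps of the kind a 1,3-dipolar cycloaddition of a nitrile sulfide to an alkene: -33.6 kcal/mol, 27%; this step's own class, 120 steps: -24.9 kcal/mol, 38%; 32 steps of the kind a [2+2] cycloreversion of a cyclobutanone to a ketene and an alkene: +22.7 kcal/mol, 52%. A next step of this step's class has 6 points to allow for around the class's median: eight of ten or more of its steps keep within that; less far the more downhill that next step is. At the more reliable ωB97M-V/def2-TZVP the median reaction energy for the 1,3-dipolar cycloaddition of a nitrile sulfide to an alkene would be about -44 kcal/mol in place of -33.6 kcal/mol.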